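`COC[C:5]1=[CH:9][C@H:8](c2ccccc2)[N:3]=[N:6][CH2:1]1`

C8-N3 and C1-N6 are the two bonds that have to break in `COC[C:5]1=[CH:9][C@H:8](c2ccccc2)[N:3]=[N:6][CH2:1]1>>COC[C:5](/[CH:9]=[CH:8]/c1ccccc1)=[CH2:1].[N:3]#[N:6]`. The step drawn here, read from left to right, is a retro-Diels-Alder loss of dinitrogen from a 3,6-dihydropyridazine to a diene. The reactant, `COC[C:5]1=[CH:9][C@H:8](c2ccccc2)[N:3]=[N:6][CH2:1]1`, is a six-membered ring of four carbons and two nitrogens. Going round it from the methylene end, C1 is joined to N6, N6 to N3 by a nitrogen-nitrogen double bond, N3 to C8, C8 to C9, C9 to C5 by a carbon-carbon double bond, and C5 back to C1. C1 bears two hydrogens. C5 bears no hydrogen; its substituent is the methoxymethyl group. C9 bears one hydrogen. C8 is the one stereocentre of the molecule and bears a hydrogen and a phenyl group. The two nitrogens bear no substituent. The two bonds to be broken are therefore unlike as drawn: C1-N6 starts from a methylene carbon, and C8-N3 starts from a carbon that also holds the phenyl group. The methoxymethyl group and the phenyl group keep all their own bonds as drawn. No bond forms between atoms that were apart in the reactant. On the product side, N3 and N6 stand alone as `[N:3]#[N:6]`, for N6-N3 rises to a triple bond. The carbon chain is the diene `[CH2:1]=[C:5](/[CH:9]=[CH:8]/c1ccccc1)COC`: C8-C9 rises to a double bond, C5-C1 rises to a double bond, and C9-C5 drops to a single bond. C1 is now a terminal methylene end, and C8, no longer a stereocentre, bears its hydrogen and the phenyl group on a double bond drawn as trans. Electronic energies in the gas phase, barriers from the reactant at its lowest located minimum; both levels on geometries from B3LYP-D3(BJ)/def2-SVP. The barrier of this step: 7.4 kcal/mol at B3LYP/def2-SVP; 6.1 kcal/mol at B3LYP-D3(BJ)/def2-SVP; the move, -1.3 kcal/mol. The 326 steps of its class computed alike show -0.2 kcal/mol in the median for that change, eight of ten between -0.8 kcal/mol and +0.4 kcal/mol: this step lies under the lower end of that span. Between B3LYP/def2-SVP and B3LYP-D3(BJ)/def2-SVP the class's median move is small, -0.2 kcal/mol: on a next step of this class computed alike it is the allowance that counts: 0.6 kcal/mol around the barrier at B3LYP/def2-SVP with the median added, as in eight of ten or more of these steps. Held against this step: the sum, 7.2 kcal/mol, lies 1.1 kcal/mol from the barrier at B3LYP-D3(BJ)/def2-SVP, 6.1 kcal/mol: outside the allowance.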